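Take the rings first. Case A, `C(=N/[H])(/N)c1cc2nc([nH]c2cc1)-c1[c:8]([c:6]([cH:7]c(c1)C)-[c:3]1[c:5](ccc([cH:2]1)CNC(N)=O)O)[OH:4]`, has a benzene ring joined by the single bond C6-C3 to a second benzene ring. The first ring also carries a methyl group and, on the carbon next to C8, a benzimidazole bearing an amidine. The second ring carries a urea on a methylene arm, on the carbon next to C2. Case B, `c1c(O)cc(cc1/C=C/c1cc[c:11](O)[c:16]([cH:12]1)-[c:10]1[c:9]([OH:14])cc2c([c:15]1O)C(=O)[C@@H]([C@@H](c1cc(c(O)cc1)O)O2)O)O`, has a benzene ring fused to an oxygen-containing ring with a ketone, and that fused ring holds a catechol ring as well. The single bond C10-C16 joins it to a benzene ring whose alkene arm, on the carbon next to C12, ends in a further benzene ring with hydroxy groups.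

Each shows a turn around the bond between two aromatic rings, by way of the flat form. Both were taken through the same calculation, with the turn about the axis as the whole event. Behind structures and energies stands a neural network potential named OrbMol v2. The axis is alike in both: a bond between benzene carbons, with only hydroxy groups and hydrogens beside it. Next to the axis of case A, C8 bears a hydroxy group, C7 bears a hydrogen, C5 bears a hydroxy group and C2 bears a hydrogen. Next to the axis of case B, C15 bears a hydroxy group, C9 bears a hydroxy group, C12 bears a hydrogen and C11 bears a hydroxy group.

What differs is the pairing on the way through. In the flat form of case A C8 lines up with C2, and C7 with C5. Each ring here has a hydroxy group on one side and a hydrogen on the other, and each meeting sets a hydroxy group against a hydrogen. Going through the plane brings C9 of case B past C12 and C15 past C11. The ring of C9 and C15 has hydroxy groups on both sides, and the second meeting sets hydroxy against hydroxy, a pairing absent from the other molecule.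

Now the numbers. The scale is gas-phase electronic energy, from the starting minimum. The calculation gives a barrier of 8.6 kcal/mol for case A. One starting conformer of each molecule was followed. In the starting form the angle between the two ring planes of case A is about 55°, at the top of the barrier 0°, in the final form about 55°. At the top of the barrier, where C8 of case A meets C2, O4···H2 is down to 1.92 Å. The end minus the start of case A comes to 0.5 kcal/mol, and the two count as level. The potential imitates ωB97M-V in def2-TZVPD. Next comes a saddle point 25.3 kcal/mol above the start for case B. The angle between the two ring planes of case B is about 65° in the starting form, 5° at the top of the barrier and about 65° in the final form. Where C9 of case B passes C12, the nearest approach is O14···H12 at 1.91 Å. The end minus the start of case B comes to 0.0 kcal/mol, and the two count as level. One way over the top was computed for each molecule, and others may exist. Set side by side, the pair reads this way. Case B has the higher barrier, 16.7 kcal/mol above that of case A. Keep the whole of each drawing in view when you read that figure, from the amidine and urea to the catechol ring and alkene arm. The molecules differ in more than the groups beside the axis.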